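Student: Can you take me through this reaction along its path, from the two molecules to the ring?

Tutor: Gladly. Let us stand at the reactant end of the path and look at the structures as drawn: `[CH:4]#[N+:3][NH-:9].C[C:2]#[C:5]c1ccco1>>C[c:2]1[nH:9][n:3][cH:4][c:5]1-c1ccco1`. As drawn, from left to right, this step is a 1,3-dipolar cycloaddition of a nitrile imine to an alkyne.

Take the left side atom by atom. C4 carries one hydrogen and is joined to N3 by a triple bond. N3 bears the positive charge and is joined to N9, which carries one hydrogen and the negative charge. So the chain C4, N3, N9 has three atoms, with C4 and N9 at its two ends. In the second molecule a triple bond joins C2 and C5. C2 carries a methyl group, and C5 carries a furan ring, a ring of five atoms with one oxygen.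

Now the right side. There, C2, N9, N3, C4 and C5 stand in one ring of five atoms, and the drawing carries no formal charge. Two bonds must form to close it: C4-C5 and N9-C2. C4-N3, N3-N9 and C5-C2 stand in that ring as well. The methyl group stays on C2, the furan ring stays on C5, and each of C4 and N9 keeps its hydrogen.

That is all the drawings tell us; heights and positions come from the calculation. In what follows, unless something else is named, an energy here is an electronic energy at B3LYP-D3(BJ)/def2-SVP in the gas phase and a barrier is counted from the complex of the two partners. For the bonds, the bond orders are of Wiberg's kind, in the IAO basis.

Take the two pairs that must join, C4 with C5 and N9 with C2: once 1% of the stretch of the path in which the bonds change lies behind, the electronic energy at B3LYP-D3(BJ)/def2-SVP in the gas phase has come to 11.5 kcal/mol above the complex of the two partners; C4-C5 measures 2.64 Å (bond order 0.06), N9-C2 measures 2.64 Å (0.07).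

How high is the transition state above the complex? The calculation finds a barrier that comes to 14.5 kcal/mol in electronic energy above the complex of the two partners at B3LYP-D3(BJ)/def2-SVP in the gas phase. Beside it stands a barrier that comes to 14.6 kcal/mol in electronic energy above the complex of the two partners at ωB97M-V/def2-TZVP//B3LYP-D3(BJ)/def2-SVP in the gas phase.

Where does the transition state lie? The transition state lies at 22% of the stretch of the path in which the bonds change. And how far have the bond changes come there? Judged by how far the bond changes have come at the transition state, 16% on average (under 40% early, over 60% late), the transition state is early; the per cent of the stretch says where it lies on the way, which is another measure. The path runs in one stage.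

Continue along C4-C5 and N9-C2: once 51% of the stretch of the path in which the bonds change lies behind, the electronic energy at B3LYP-D3(BJ)/def2-SVP in the gas phase has come to 1.8 kcal/mol below the complex of the two partners; C4-C5 measures 1.95 Å (bond order 0.67), N9-C2 measures 2.10 Å (0.57). At 51% of that stretch the path is not yet at its end: the energy there lies 98.9 kcal/mol above the minimum at the product end of the path. The whole path comes to a reaction energy of -100.7 kcal/mol in electronic energy between the minima at the two ends of the path at B3LYP-D3(BJ)/def2-SVP in the gas phase.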